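`C=C[N:3]=[N+:7]=[N-:5].COC(C[C:9]#[CH:1])OC>>C=C[n:3]1[n:7][n:5][c:9](CC(OC)OC)[cH:1]1`

`C=C[N:3]=[N+:7]=[N-:5].FC(F)(F)OC[C:9]#[CH:1]>>C=C[n:3]1[n:7][n:5][c:9](COC(F)(F)F)[cH:1]1`

The pair shown is made of two reactions of a single class: each time, from left to right as drawn, a 1,3-dipolar cycloaddition of an azide to an alkyne.

The single change between the two structures lies in the alkyne: the dimethoxymethyl member carries a dimethoxymethyl group where the trifluoromethoxy member carries a trifluoromethoxy group. On the left-hand side of each reaction stand two molecules, the vinyl azide, common to both members, and a terminal alkyne. In the azide, a vinyl group is bonded to N3, and the chain N3, N7, N5 is drawn with two double bonds, a formal positive charge on N7 and a formal negative charge on N5. In the alkyne, C1 bears the hydrogen and is triple-bonded to C9. The right-hand side of each reaction is a single molecule with a five-membered triazole ring. Two bonds are new in both members: N3-C1 forms, and N5-C9 forms. No connection between atoms is gone; the formal charges are gone, and the triple bond between C1 and C9 stands as a ring bond. On both sides of each reaction a methylene carbon is bonded to C9, and the changed group is bonded to that methylene carbon, through carbon in the dimethoxymethyl member and through oxygen in the trifluoromethoxy member. The group sits one atom removed from C9.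

Lower means more negative or less positive, and a lower member is named only where the two differ by more than 1.0 kcal/mol; gas phase and electronic energy are common to the four reaction energies; both reaction energies are defined alike: the difference between the separate, relaxed molecules of the two sides, with the left-hand side subtracted; structures are not part of the comparison: reactants and products are those optimised at B3LYP-D3(BJ)/def2-SVP for both levels.

At B3LYP-D3(BJ)/def2-SVP, -73.8 kcal/mol is computed as the reaction energy of the dimethoxymethyl member, -74.7 kcal/mol as that of the trifluoromethoxy member: too close to call, the difference being 0.9 kcal/mol.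

For the reaction energy at B3LYP-D3(BJ)/def2-TZVP the calculation returns -65.7 kcal/mol for the dimethoxymethyl member and -67.1 kcal/mol for the trifluoromethoxy member: a difference of 1.4 kcal/mol, and the trifluoromethoxy member lies lower.

The difference, the trifluoromethoxy member's reaction energy less the dimethoxymethyl member's, is itself a reaction energy: that of a formal exchange, the trifluoromethoxy member's reaction run forwards and the dimethoxymethyl member's run backwards.

From B3LYP-D3(BJ)/def2-SVP to B3LYP-D3(BJ)/def2-TZVP, +8.1 kcal/mol is the shift of the dimethoxymethyl member's reaction energy and +7.6 kcal/mol that of the trifluoromethoxy member's; the difference reads -0.9 kcal/mol at B3LYP-D3(BJ)/def2-SVP and -1.4 kcal/mol at B3LYP-D3(BJ)/def2-TZVP and so changes by 0.5 kcal/mol.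

In this class, where 697 pairs of 504 reactions are counted, a pair's difference changes by a median of 0.5 kcal/mol, against 8.3 kcal/mol for a reaction energy alone, both as sizes; in eight pairs out of ten the change is 0.9 kcal/mol or less; a lower member is named at B3LYP-D3(BJ)/def2-SVP in 438 pairs; at B3LYP-D3(BJ)/def2-TZVP that member stays lower in 390, gives way in none, and the call is too close in 48; the pairs counted for the class include this pair.

In the case of one more pair from this class, estimate the difference at B3LYP-D3(BJ)/def2-TZVP by the one at B3LYP-D3(BJ)/def2-SVP; eight times out of ten the two lie within 0.9 kcal/mol; the lower member stays the lower in 390 of 438 pairs that can be ranked; a difference changes by 0.5 kcal/mol in the median, a reaction energy on its own shifts by 8.3 kcal/mol: at least twice as much; the 0.9 kcal/mol reflects how the differences scatter, not how accurate either level is.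

The rule, applied to this pair, misses by 0.5 kcal/mol, within the 0.9 kcal/mol allowed; and a ranking is possible at B3LYP-D3(BJ)/def2-TZVP (the trifluoromethoxy member lower) but not at B3LYP-D3(BJ)/def2-SVP.

How often such an estimate holds was counted on some computed cases of the class; for further cases it may hold less often.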